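`[CH2:3]=[CH2:9].O[C:2]#[CH:4]`

What does swapping the group on C2 of the alkyne do to a double hydrogen transfer from ethene?

Note to self, structures before numbers. The hydroxy member is `[CH2:3]=[CH2:9].O[C:2]#[CH:4]>>[CH:3]#[CH:9].O[CH:2]=[CH2:4]`. The 1-iminoethyl member is `[H]/N=C(\C)[C:2]#[CH:4].[CH2:3]=[CH2:9]>>[H]/N=C(\C)[CH:2]=[CH2:4].[CH:3]#[CH:9]`. In both, ethene `[CH2:3]=[CH2:9]` gives up H9 and H3 and appears on the product side as `[CH:3]#[CH:9]`. The alkyne partner is `[CH:4]#[C:2]O` in one case and `[H]/N=C(\C)[C:2]#[CH:4]` in the other. In the drawn structures H9-C2 forms and H3-C4 forms, while C9-H9 breaks and C3-H3 breaks. The reacting atoms form a ring of six atoms at the transition state in both members.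

Where does the change sit? Directly on C2, an atom that gains a bond to the former H9. C4 is next door, and C9 and C3 belong to the other molecule. Open questions: how high is each barrier, how far has each of the four bonds to hydrogen come at the saddle point, and where does each step end in energy?

Convention for the energies: unless something else is named, an energy here is an electronic energy at B3LYP-D3/TZVP in the gas phase, and a barrier is counted from the separate reactants, each as the data set optimised it on its own. The energies are the RGD1 data set's own, at B3LYP-D3/TZVP; the set assigned each saddle point to its reaction with a trained classifier and reports no path followed from any of them at a DFT level; bond orders and charges are ours, at B3LYP-D3(BJ)/def2-SVP on the data set's geometries. For the pair, the computed result is that from the hydroxy member to the 1-iminoethyl member the barrier in electronic energy at B3LYP-D3/TZVP in the gas phase (above the separate reactants, each as the data set optimised it on its own) goes down by 1.2 kcal/mol, from 53.6 kcal/mol to 52.4 kcal/mol.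

Now the saddle points, one bond at a time. For all shares below, by bond order is meant the Wiberg bond order in the IAO basis, at B3LYP-D3(BJ)/def2-SVP on the data set's geometries.

The group stands on C2. The bond to ask about is H9-C2. On its share: the share of its change in bond order that H9-C2 has made at the transition state of the hydroxy member, 47%, and that at the transition state of the 1-iminoethyl member, 48%, are about the same. On its length: H9-C2 at the transition state of the hydroxy member, 1.36 Å, and that bond at the transition state of the 1-iminoethyl member, 1.35 Å, are about the same.

H9 comes off C9. For that bond, the share of its change in bond order that C9-H9 has made at the transition state of the hydroxy member, 49%, and the share of its change in bond order that H9-C9 has made at the transition state of the 1-iminoethyl member, 50%, are about the same, and C9-H9 at the transition state of the hydroxy member, 1.34 Å, and H9-C9 at the transition state of the 1-iminoethyl member, 1.35 Å, are about the same.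

Next the neighbour C4 and its new bond to H3. Here the share of its change in bond order that H3-C4 has made at the transition state of the hydroxy member, 44%, and the share of its change in bond order that C4-H3 has made at the transition state of the 1-iminoethyl member, 48%, are about the same, and H3-C4 at the transition state of the hydroxy member, 1.40 Å, and C4-H3 at the transition state of the 1-iminoethyl member, 1.38 Å, are about the same.

That leaves C3-H3 on the ethene side: the share of its change in bond order that C3-H3 has made at the transition state of the hydroxy member, 47%, and that at the transition state of the 1-iminoethyl member, 50%, are about the same.

How evenly do the four bonds change within each member? In the optimised structure, at the transition state of the hydroxy member, H9-C2, H3-C4, C9-H9 and C3-H3 are about equally far along. Inside that member the two forming bonds can be set side by side by length: H9-C2 at the transition state of the hydroxy member, 1.36 Å, is shorter than H3-C4, 1.40 Å. For the other member, H9-C2, C4-H3, H9-C9 and C3-H3 are about equally far along at the transition state of the 1-iminoethyl member, and H9-C2 at the transition state of the 1-iminoethyl member, 1.35 Å, and C4-H3, 1.38 Å, are about the same.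

Where does the saddle point lie between the two sides? The calculation finds that the transition state is central in both members.

And the product side, enol `C=CO` against `[H]/N=C(\C)C=C`, each with ethyne? On that, the reaction energy in electronic energy at B3LYP-D3/TZVP in the gas phase (between the molecules of the two sides, each as the data set optimised it on its own) for the hydroxy member, -7.7 kcal/mol, is lower than that for the 1-iminoethyl member, -1.8 kcal/mol.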